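A methylsulfanyl group and an ethyl ester group stand on the two carbons that meet in one of the new bonds of `CS/[CH:5]=[CH:3]/[CH:2]=[CH2:9].CCOC(=O)[C:1]#[CH:4]>>CCOC(=O)[C:1]1=[CH:4][CH2:9][CH:2]=[CH:3][C@H:5]1SC`. In the diene, the sulfur group sits on C5, which carries a double bond to C3, and the chain runs on through C2 to a bare methylene end, C9, with C2 and C9 doubly bonded. In the alkyne, the ester group sits on C1, and the other alkyne carbon, C4, carries a hydrogen. Two bonds form: C9-C4 joins the two unsubstituted ends, and C5-C1 joins the two substituted ones. C2-C3 rises to a double bond, C9-C2 and C3-C5 each drop to a single bond, and C1-C4 drops from a triple to a double bond. The product holds a six-membered ring with the ester group on C1 and the sulfur group on the neighbouring C5. The step drawn here, read from left to right, is a Diels-Alder reaction with an alkyne as the dienophile. Turning an acyl group about its bond to the alkyne carbon can give more than one saddle point, and only one of them is given here, so its barrier is not shown to be the lowest; in a check of twelve reactions of ester and ketone alkynes (b3lyp-d3bj with def2-svp, three starts each, one group turned) two or three were found, the next about as high as the lowest on ten.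

The saddle point of this step and the minima on both sides were optimised at B3LYP-D3(BJ)/def2-SVP, and every other level is a single point on those geometries. At the saddle point the reacting atoms form a ring of six atoms. What does a change of level do to the barrier of this one saddle point? How high does the barrier stand at each level, and what reaction energy goes with each? Unless something else is named, an energy here is an electronic energy at B3LYP-D3(BJ)/def2-SVP in the gas phase and a barrier is counted from the separated molecules.

The shifts come first, taken one functional after another. For the first single point, from B3LYP-D3(BJ)/def2-SVP to B3LYP-D3(BJ)/def2-TZVP//B3LYP-D3(BJ)/def2-SVP the barrier, counted from the separated molecules, rises by 4.2 kcal/mol; both barriers are in electronic energy in the gas phase. For the second, from B3LYP-D3(BJ)/def2-SVP to M06-2X/def2-TZVP//B3LYP-D3(BJ)/def2-SVP the barrier, counted from the separated molecules, rises by 7.5 kcal/mol; both barriers are in electronic energy in the gas phase. For the third, from B3LYP-D3(BJ)/def2-SVP to PBE0-D3(BJ)/def2-TZVP//B3LYP-D3(BJ)/def2-SVP the barrier, counted from the separated molecules, rises by 2.0 kcal/mol; both barriers are in electronic energy in the gas phase. The last two single points share one functional and differ in basis set. For the fourth, from B3LYP-D3(BJ)/def2-SVP to ωB97X-D/6-311+G(d,p)//B3LYP-D3(BJ)/def2-SVP the barrier, counted from the separated molecules, rises by 8.1 kcal/mol; both barriers are in electronic energy in the gas phase. For the fifth, from B3LYP-D3(BJ)/def2-SVP to ωB97X-D/def2-SVP//B3LYP-D3(BJ)/def2-SVP the barrier, counted from the separated molecules, rises by 5.7 kcal/mol; both barriers are in electronic energy in the gas phase.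

Now the barriers themselves, in the same order, with the geometry's own level at the head. In the calculation, level after level on the same structures (the saddle point and the minima on both sides, from B3LYP-D3(BJ)/def2-SVP), the barrier in electronic energy above the separated molecules in the gas phase reads 5.8 kcal/mol at B3LYP-D3(BJ)/def2-SVP, 10.0 kcal/mol at B3LYP-D3(BJ)/def2-TZVP, 13.3 kcal/mol at M06-2X/def2-TZVP, 7.8 kcal/mol at PBE0-D3(BJ)/def2-TZVP, 13.9 kcal/mol at ωB97X-D/6-311+G(d,p) and 11.5 kcal/mol at ωB97X-D/def2-SVP.

The step as a whole remains, from the two separate reactants to the ring product. Here the calculation gives a -74.4 kcal/mol reaction energy in electronic energy between the separate, relaxed molecules of the two sides at B3LYP-D3(BJ)/def2-SVP in the gas phase, and beside it stands a -64.7 kcal/mol reaction energy in electronic energy between the separate, relaxed molecules of the two sides at B3LYP-D3(BJ)/def2-TZVP//B3LYP-D3(BJ)/def2-SVP in the gas phase. Next come a -68.4 kcal/mol reaction energy in electronic energy between the separate, relaxed molecules of the two sides at M06-2X/def2-TZVP//B3LYP-D3(BJ)/def2-SVP in the gas phase and a -75.5 kcal/mol reaction energy in electronic energy between the separate, relaxed molecules of the two sides at PBE0-D3(BJ)/def2-TZVP//B3LYP-D3(BJ)/def2-SVP in the gas phase. The pair that shares one functional yields a -72.7 kcal/mol reaction energy in electronic energy between the separate, relaxed molecules of the two sides at ωB97X-D/6-311+G(d,p)//B3LYP-D3(BJ)/def2-SVP in the gas phase and a -79.6 kcal/mol reaction energy in electronic energy between the separate, relaxed molecules of the two sides at ωB97X-D/def2-SVP//B3LYP-D3(BJ)/def2-SVP in the gas phase.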